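`CC[C:7]#[N+:4][O-:8].N#C/[CH:6]=[CH:5]/Cl`

Two new bonds have to be made here, C7-C5 and O8-C6, and they are made in the same step; C5-C6 drops to a single bond, and C7-N4, drawn as a triple bond in the reactant, is drawn as a double bond in the product. No bond is lost outright, and the two molecules join with no atom left over, so the product holds every atom of both.

The first molecule is `CC[C:7]#[N+:4][O-:8]`. An ethyl group sits on C7, and C7 is linked to N4, which carries a formal positive charge. N4 in turn carries O8, which has a formal negative charge. The three atoms C7, N4 and O8 make an unbranched chain with carbon at one end and oxygen at the other.

The second molecule is `N#C/[CH:6]=[CH:5]/Cl`, an alkene with C5 and C6 as its two double-bonded carbons. C6 bears the cyano group and one hydrogen. C5 bears a chlorine atom and one hydrogen. The cyano group and the chlorine are drawn trans to each other across the double bond.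

The product is `CC[C:7]1=[N:4][O:8][C@@H:6](C#N)[C@@H:5]1Cl`, a neutral molecule with no formal charges. It contains a five-membered ring of three carbons, one nitrogen and one oxygen. Going round this ring, the atoms run C7, N4, O8, C6, C5 and back to C7. The ethyl group stays on C7, now the ring carbon double-bonded to N4. The cyano group stays on C6, the ring carbon next to O8. The chlorine stays on C5, the ring carbon next to C7. C5 and C6 each keep their hydrogen, and both are drawn as stereocentres.

For this reaction's class there is a card, counted over 33 reactions that we computed ourselves; as drawn, each is a 1,3-dipolar cycloaddition of a nitrile oxide to an alkene, and each has a path that joins its two ends; all of them pair a nitrile oxide with an (E)-1,2-disubstituted alkene, and vary in the group on the nitrile oxide's carbon and in the (E) group on the beta carbon of the unsaturated nitrile. Energies are electronic energies at ωB97M-V/def2-TZVP//B3LYP-D3(BJ)/def2-SVP in the gas phase; a barrier counts from the separated molecules. From 10.8 kcal/mol to 21.3 kcal/mol run the middle eight tenths of the card's barriers; the median of all is 14.0 kcal/mol. The card's test on itself: each member is left out in turn and given the median of the others; the mean absolute error is 4.5 kcal/mol, and 9% of the estimates lie within two kcal/mol. The card's estimate for this reaction, made without it, comes to 15.1 kcal/mol. The calculation gives a barrier of 13.9 kcal/mol. That lies inside the span of the card's middle eight tenths. At 1.2 kcal/mol too high, the estimate's miss is smaller than the card's mean error of 4.5 kcal/mol. At the saddle point, for C7-C5 the card's middle eight tenths run from 2.04 Å to 2.20 Å, the card's estimate is 2.14 Å, the calculated length 2.11 Å; for O8-C6 the card's middle eight tenths run from 2.25 Å to 2.45 Å, the card's estimate is 2.31 Å, the calculated length 2.32 Å. The saddle point is early, judged by how far the bond changes have come.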